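`CC1(C)C[C@H:7]2[CH:5]=[N:6][C@:8]1(C)[N:9]=[N:4]2>>CC1(C)C[CH:7]=[CH:5][N:6]=[C:8]1C.[N:4]#[N:9]`

`CS[C@@]1(C)C[C@H:7]2[CH:5]=[N:6][C@:8]1(C)[N:9]=[N:4]2>>CS[C@@]1(C)C[CH:7]=[CH:5][N:6]=[C:8]1C.[N:4]#[N:9]`

The two reactions drawn here belong to one class: read from left to right, each is a retro-Diels-Alder loss of dinitrogen from the bridged adduct of an azine and an alkene or allene.

The single change between the two structures lies on the unlabelled quaternary carbon bonded to C8: the methyl member carries two methyl groups there, and the methylthio member carries one methyl group and one methylthio group. The changed group therefore sits next to a reacting atom, one carbon away from C8, and its sulfur is bonded to that quaternary carbon. Each reactant is a bridged bicycle with C7, bearing a hydrogen, and C8, bearing a methyl group, as its bridgeheads. Three bridges of two atoms join them: C5 and N6, linked by a double bond, with C5 on C7 and N6 on C8; N4 and N9, linked by a double bond, with N4 on C7 and N9 on C8; and a methylene carbon on C7 bonded to the quaternary carbon on C8. Two bonds break in each member: C8-N9 and N4-C7. The N9-N4 bond rises to a triple bond, and N4 and N9 leave as dinitrogen. C8-N6 rises to a double bond, C7-C5 rises to a double bond, and C5-N6 drops to a single bond. The other product is a monocyclic imine that retains the quaternary carbon with its groups. Its ring counts six atoms, one of them nitrogen.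

Each structure is optimised at B3LYP-D3(BJ)/def2-SVP, and the harmonic frequencies are computed on it at the same level; all barriers here come from one level, B3LYP-D3(BJ)/def2-SVP, in the gas phase; the two barriers have the same kind of zero: the reactant at its lowest located minimum; a gap is called only where it is larger than 1.0 kcal/mol; for the free energies every molecule counts as an ideal gas at 1 atm and 298.15 K. In electronic energy one finds a barrier of 6.8 kcal/mol for the methyl member and of 5.7 kcal/mol for the methylthio member: the methylthio member has the lower barrier, by 1.1 kcal/mol. In free energy the calculation gives 4.9 kcal/mol for the methyl member and 3.8 kcal/mol for the methylthio member: the two lie 1.1 kcal/mol apart, and the methylthio member has the lower barrier. Between electronic energy and free energy the two barriers move by -1.9 kcal/mol (the methyl member) and -1.9 kcal/mol (the methylthio member): taken as the methylthio member's barrier less the methyl member's, the gap is -1.1 kcal/mol before the change and after, the same to the tenth. For the 416 pairs counted in this class, which 385 reactions make up, barriers move by 2.2 kcal/mol in the median, gaps by 0.1 kcal/mol, each taken without its sign; in eight of ten pairs the gap moves by 0.3 kcal/mol at most; of the 71 pairs with a called gap in electronic energy the order is the same in free energy for 44, the other way round for none and too close to call for 27; this pair is among those counted. For a further pair of this class, the gap in free energy is usually found within 0.3 kcal/mol of the gap in electronic energy; a barrier by itself moves by 2.2 kcal/mol in the median, at least twice as far as a gap (0.1 kcal/mol); how true the harmonic treatment is lies outside these numbers. With 0.0 kcal/mol, the move of this pair's gap lies within the allowance of 0.3 kcal/mol; the pair's order holds: the methylthio member has the lower barrier in electronic energy and in free energy.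

How often such an estimate holds was counted on some computed cases of the class; for further cases it may hold less often.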